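`O=[c:3]1[o:9][c:4](-c2ccc(-c3ccc(F)cc3)s2)[n:1][s:7]1`

On C4 of the reactant sits a thiophene ring, joined through a ring carbon next to the thiophene sulfur, and C3 carries an exocyclic carbonyl oxygen: `O=[c:3]1[o:9][c:4](-c2ccc(-c3ccc(F)cc3)s2)[n:1][s:7]1>>O=[C:3]=[O:9].Fc1ccc(-c2ccc([C:4]#[N+:1][S-:7])s2)cc1`. As drawn, from left to right, this step is a loss of carbon dioxide from a 1,3,4-oxathiazol-2-one to a nitrile sulfide.

The reactant is one neutral molecule with three rings in a row. The five-membered heterocycle runs C3, O9, C4, N1, S7 and back to C3, and it holds one atom each of oxygen, nitrogen and sulfur beside its two carbons. C3 stands between O9 and S7 and bears the exocyclic oxygen, which carries no label. C4 stands between O9 and N1 and bears the thiophene. N1 and S7 bear no substituent outside the heterocycle, and they are bonded to each other. The thiophene carries a phenyl ring on its other carbon next to its sulfur, and that phenyl ring has a fluorine para to the link.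

Two bonds of the heterocycle break: C4-O9 and S7-C3. The heterocycle is thereby opened, and C3 and O9 leave it as one unit with the exocyclic oxygen. In the new small molecule, carbon dioxide, C3-O9 rises to a double bond, and C3 bears two doubly bonded oxygens. The other product, `Fc1ccc(-c2ccc([C:4]#[N+:1][S-:7])s2)cc1`, is an open chain of three atoms on the thiophene: C4-N1 is drawn there as a triple bond, N1 bears a formal positive charge, and S7 is the terminal atom with a formal negative charge.

Barriers from the reactant at its lowest located minimum, in electronic energy, in the gas phase, on geometries optimised at B3LYP-D3(BJ)/def2-SVP. From M06-2X/def2-TZVP to ωB97M-V/def2-TZVP this step's barrier goes from 40.8 kcal/mol to 42.1 kcal/mol: by +1.3 kcal/mol. For that change the class's median is +1.1 kcal/mol over 170 steps computed alike; eight of ten lie between +0.7 kcal/mol and +1.2 kcal/mol; this step lies over the upper end of that span. In eight of ten or more of these steps the class's median, added to the barrier at M06-2X/def2-TZVP, gave the barrier at ωB97M-V/def2-TZVP to within 0.4 kcal/mol: on a next step of the class computed alike allow for that much. For this step too the sum came within the allowance: 41.9 kcal/mol, 0.2 kcal/mol from its barrier at ωB97M-V/def2-TZVP; that allowance is the span's longer side: a step can lie beyond the nearer end of the span and within the allowance; taken as it is, the barrier at M06-2X/def2-TZVP misses that at ωB97M-V/def2-TZVP by 1.3 kcal/mol; this step is itself among the 170 steps counted.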